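The forecaster thought at once of a formyl group changing its seat. Let us put the two structures side by side on the board: `C/[C:3](=[N:2]\O)[O:6][CH:9]=O` on the left, `C[C:3]([N:2](O)[CH:9]=O)=[O:6]` on the right. As drawn, C9 hangs on O6 at the start and on N2 at the end. C9-N2 forms and C9-O6 breaks. As drawn, C3-O6 rises to a double bond and C3-N2 drops to a single bond. The hydroxyl group stays on N2 and the methyl group stays on C3 throughout. The four atoms N2, C3, O6 and C9 are the ones that matter.

Now the forecast, which we retell briefly. The forecaster pictured the lone pair on N2 reaching for C9 while the link from C9 to O6 loosens. It reasoned that the four reacting atoms would have to close into a small ring, and it thought the angle at C9 would be pinched there. The forecaster argued that the overlap for the attack should be poor in such an arrangement, so the climb was expected to be costly. Against that, it expected a clear energetic pull toward the product, since the forecaster judged two carbonyl groups on one nitrogen to be the better arrangement. Weighing the two, the forecaster guessed its barrier. For the geometry, it expected C9 to sit roughly midway between its two partners, and it guessed that the new bond to nitrogen would be the longer of the two. The transition state as a whole was expected to be central.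

We turn to the calculation, and we begin with the geometry. At the saddle point the reacting atoms form a ring of four atoms, and the path runs in one stage. The optimised structure has C9-N2 at 1.84 Å at the transition state, and for comparison C9-N2 at 1.41 Å at the product end of the path. On this distance, the blind forecast of 1.90 Å for C9-N2 at the transition state came out 0.06 Å too long, which counts as a hit. The other arm of the ring shows C9-O6 at 1.78 Å, against C9-O6 at 1.37 Å at the reactant end of the path. The blind forecast of 1.78 Å for C9-O6 at the transition state came out exactly right, which counts as a hit.

How far have the bonds come? A word on bookkeeping before we answer: the charges are IAO charges and the bond orders are of Wiberg's kind, in the IAO basis, at B3LYP-D3(BJ)/def2-SVP. We find a bond order of 0.47 for C9-N2 at the transition state and a bond order of 0.47 for C9-O6. In terms of progress, C9-N2 has covered 43% of the way to its product bond order, while C9-O6 has covered 54% of the way to its product bond order. For the pair, the two forming and breaking bonds have made 48% of their change in bond order on average. Concerning the place of the saddle point on the path, the blind forecast that the transition state would be central holds: the saddle point is central.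

What remains is the height of the climb. Our convention for energies: barriers are counted from the minimum at the reactant end of the path; unless something else is named they are given in electronic energy, in the gas phase, at ωB97M-V/def2-TZVP//B3LYP-D3(BJ)/def2-SVP. The two ends of the path are separated by a -4.1 kcal/mol reaction energy in electronic energy between the minima at the two ends of the path at ωB97M-V/def2-TZVP//B3LYP-D3(BJ)/def2-SVP in the gas phase. For the climb itself the calculation gives a barrier in electronic energy above the minimum at the reactant end of the path at ωB97M-V/def2-TZVP//B3LYP-D3(BJ)/def2-SVP in the gas phase that comes to 27.4 kcal/mol. Set against that number, the blind forecast of 33.0 kcal/mol for the barrier in electronic energy above the minimum at the reactant end of the path at ωB97M-V/def2-TZVP//B3LYP-D3(BJ)/def2-SVP in the gas phase came out 5.6 kcal/mol too high.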